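Look at the bonds this step has to make and break, and read them off the reaction as drawn: `C/[N:5]=[C:3](\c1ccc(Cl)cc1)[N:4]=[N+:2]=[N-:1]>>C[n:5]1[c:3](-c2ccc(Cl)cc2)[n:4][n:2][n:1]1`. What is new? N5-N1 forms, and that is the one new bond. Does anything break? The drawn structures lose no bond between these atoms. The computed bond orders name three changes along the way: C3-N4 gains double-bond character, while N5-C3 and N2-N1 each go down in bond order.

Now count with me. On the left you have an open chain of five atoms, N5, C3, N4, N2 and N1, with a formal plus on N2 and a formal minus on N1. The methyl group sits on N5 and the chlorophenyl group on C3. On the right the same five atoms make a ring of five, and the drawing has no formal charges left. As drawn, from left to right, this step is an azide-tetrazole ring closure.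

The saddle point and the minima on both sides were optimised at B3LYP-D3(BJ)/def2-SVP, in gas phase. Every other level you meet here is a single point on those geometries. So what is open? How far does the barrier differ from level to level, and how high is it at each one? And what does each level give for the reaction energy?

Barriers are counted from the reactant at its lowest located minimum; unless something else is named they are given in electronic energy, in the gas phase, at B3LYP-D3(BJ)/def2-SVP. Change the functional on the same basis set, and set against B3LYP-D3(BJ)/def2-SVP, PBE0-D3(BJ)/def2-SVP//B3LYP-D3(BJ)/def2-SVP moves the barrier, counted from the reactant at its lowest located minimum, by 0.5 kcal/mol, which counts as about the same, both in electronic energy in the gas phase. Keep that functional and change the basis set, and set against B3LYP-D3(BJ)/def2-SVP, PBE0-D3(BJ)/def2-TZVP//B3LYP-D3(BJ)/def2-SVP moves the barrier, counted from the reactant at its lowest located minimum, by 0.8 kcal/mol, which counts as about the same, both in electronic energy in the gas phase. Change the functional once more on that basis set, and set against B3LYP-D3(BJ)/def2-SVP, ωB97M-V/def2-TZVP//B3LYP-D3(BJ)/def2-SVP moves the barrier, counted from the reactant at its lowest located minimum, by 0.8 kcal/mol, which counts as about the same, both in electronic energy in the gas phase.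

And the barriers themselves? Take them in the same order: the barrier in electronic energy above the reactant at its lowest located minimum in the gas phase, always with the saddle point and the minima on both sides as optimised at B3LYP-D3(BJ)/def2-SVP, comes to 13.0 kcal/mol at B3LYP-D3(BJ)/def2-SVP, 13.5 kcal/mol at PBE0-D3(BJ)/def2-SVP, 13.9 kcal/mol at PBE0-D3(BJ)/def2-TZVP and 13.9 kcal/mol at ωB97M-V/def2-TZVP.

Now look at the two ends of the step, the open chain and the closed ring. For this pair the calculation has a -17.9 kcal/mol reaction energy in electronic energy between the separate, relaxed molecules of the two sides at B3LYP-D3(BJ)/def2-SVP in the gas phase. Next in the row comes a -22.8 kcal/mol reaction energy in electronic energy between the separate, relaxed molecules of the two sides at PBE0-D3(BJ)/def2-SVP//B3LYP-D3(BJ)/def2-SVP in the gas phase. Then you have a -22.6 kcal/mol reaction energy in electronic energy between the separate, relaxed molecules of the two sides at PBE0-D3(BJ)/def2-TZVP//B3LYP-D3(BJ)/def2-SVP in the gas phase. The row closes with a -23.2 kcal/mol reaction energy in electronic energy between the separate, relaxed molecules of the two sides at ωB97M-V/def2-TZVP//B3LYP-D3(BJ)/def2-SVP in the gas phase.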